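Notes to self on `OCC[C@@H]1[O:5][CH2:6]1>>[H][H].OCC[C@@H]1[O+:5]=[C-:6]1`. Start with what the drawing shows. The reactant `OCC[C@H]1[CH2:6][O:5]1` is a three-membered ring ether. C6 is the ring methylene carbon: it carries the two hydrogens H6a and H6b, it is bonded to the ring oxygen O5, and its other ring neighbour is the stereocentre. That stereocentre bears a two-carbon chain ending in a hydroxyl group. The chain and the hydroxyl group appear unchanged on both sides of the arrow, so everything that happens is at C6 and its neighbours.

Reading the arrow: both hydrogens leave the same carbon. C6-H6a breaks, C6-H6b breaks, and H6a-H6b forms, which gives `[H][H]`. What remains is `OCC[C@H]1[C-:6]=[O+:5]1`, still a three-membered ring, now drawn with a formal negative charge on C6, a formal positive charge on O5, and C6-O5 rises to a double bond. At the saddle point the reacting atoms C6, H6a and H6b form a ring of three atoms.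

The stationary points were optimised at B3LYP-D3(BJ)/def2-SVP, and the other levels are single points on those structures. Questions to keep open: how high is the climb for pulling two hydrogens off one carbon? How much does that number move when the level changes? And how does the energy of the product side come out at each level?

Convention before any number: barriers are counted from the minimum at the reactant end of the path; unless something else is named they are given in electronic energy, in the gas phase, at B3LYP-D3(BJ)/def2-SVP.

Barriers come next, taking the functionals one after another. The calculation gives a barrier of 92.8 kcal/mol in electronic energy above the minimum at the reactant end of the path at B3LYP-D3(BJ)/def2-SVP in the gas phase. Leaving out the dispersion term, it gives a barrier of 93.2 kcal/mol in electronic energy above the minimum at the reactant end of the path at B3LYP/def2-SVP//B3LYP-D3(BJ)/def2-SVP in the gas phase. The next functional yields a barrier of 98.2 kcal/mol in electronic energy above the minimum at the reactant end of the path at M06-2X/def2-TZVP//B3LYP-D3(BJ)/def2-SVP in the gas phase. The remaining one yields a barrier of 95.2 kcal/mol in electronic energy above the minimum at the reactant end of the path at ωB97M-V/def2-TZVP//B3LYP-D3(BJ)/def2-SVP in the gas phase.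

Now the product side, in the same order. The calculation gives a reaction energy of 74.3 kcal/mol in electronic energy between the minima at the two ends of the path at B3LYP-D3(BJ)/def2-SVP in the gas phase. Then comes a reaction energy of 73.7 kcal/mol in electronic energy between the minima at the two ends of the path at B3LYP/def2-SVP//B3LYP-D3(BJ)/def2-SVP in the gas phase. After that the calculation gives a reaction energy of 73.3 kcal/mol in electronic energy between the minima at the two ends of the path at M06-2X/def2-TZVP//B3LYP-D3(BJ)/def2-SVP in the gas phase, and then a reaction energy of 71.2 kcal/mol in electronic energy between the minima at the two ends of the path at ωB97M-V/def2-TZVP//B3LYP-D3(BJ)/def2-SVP in the gas phase.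

Finally the shifts of the barrier against the level of the geometry. According to the calculation, going from B3LYP-D3(BJ)/def2-SVP to B3LYP/def2-SVP//B3LYP-D3(BJ)/def2-SVP, in electronic energy in the gas phase, moves the barrier, counted from the minimum at the reactant end of the path, by 0.4 kcal/mol, which counts as about the same. For the next functional, going from B3LYP-D3(BJ)/def2-SVP to M06-2X/def2-TZVP//B3LYP-D3(BJ)/def2-SVP, in electronic energy in the gas phase, raises the barrier, counted from the minimum at the reactant end of the path, by 5.5 kcal/mol. For the remaining one, going from B3LYP-D3(BJ)/def2-SVP to ωB97M-V/def2-TZVP//B3LYP-D3(BJ)/def2-SVP, in electronic energy in the gas phase, raises the barrier, counted from the minimum at the reactant end of the path, by 2.4 kcal/mol.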